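`C=C/[CH:5]=[N+:7](\C)[CH2-:6].C[C:1]#[C:9]Br`

One group is swapped, and nothing else: on C5 the vinyl member, `C=C/[CH:5]=[N+:7](/[CH2-:6])C`, carries a vinyl group, and the cyano member, `[CH2-:6]/[N+:7](C)=[CH:5]/C#N`, carries a cyano group. Both meet the same alkyne, `C[C:1]#[C:9]Br`. In each reaction C5-C1 forms and C6-C9 forms, and the ring that closes holds C5, N7, C6, C9 and C1. The changed group stands directly on an atom that gains a bond. C6, joined to C5 through N7, carries the same hydrogens in both members and also gains a bond.

Four things have to be known before anything can be said of this swap. What does it do to the barrier? Does it touch the bond at C5 alone, or C6-C9 as well? How far has each bond come at the transition state? And where does each step end?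

Start with the barrier, and with what the word means here: energies are given in electronic energy at ωB97M-V/def2-TZVP//B3LYP-D3(BJ)/def2-SVP in the gas phase, unless something else is named, and a barrier is counted from the separated molecules. In the calculation, going from the cyano member to the vinyl member lowers the barrier in electronic energy above the separated molecules at ωB97M-V/def2-TZVP//B3LYP-D3(BJ)/def2-SVP in the gas phase by 2.2 kcal/mol, from 2.4 kcal/mol to 0.2 kcal/mol.

An energy gap alone leaves the structures open. The bond to inspect next is C5-C1, at the atom with the changed group. How long is it in the two optimised transition states? There, C5-C1 at the transition state of the cyano member, 2.62 Å, is shorter than that bond at the transition state of the vinyl member, 2.77 Å. Does the swap reach C6-C9, whose carbon C6 bears the same hydrogens in both members? For that bond, C6-C9 at the transition state of the cyano member, 2.39 Å, is shorter than that bond at the transition state of the vinyl member, 2.46 Å. Read bond against bond inside each structure, C5-C1 at the transition state of the cyano member, 2.62 Å, is longer than C6-C9, 2.39 Å, and C5-C1 at the transition state of the vinyl member, 2.77 Å, is longer than C6-C9, 2.46 Å.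

Distances leave open how far each bond has come, and that question needs its own measure: bond orders are Wiberg bond orders in the IAO basis, at B3LYP-D3(BJ)/def2-SVP. By that measure, the two members are about the same in the share of its change in bond order that C5-C1 has made and the share of its change in bond order that C6-C9 has made, all at the transition state. And the place on the path? Computed for the pair, the transition state is early in both members.

Each step ends in a closed ring, `C=C[C@@H]1C(C)=C(Br)CN1C` for vinyl and `CC1=C(Br)CN(C)[C@H]1C#N` for cyano. What separates these rings from their starting molecules? By the calculation, the reaction energy in electronic energy between the separate, relaxed molecules of the two sides at ωB97M-V/def2-TZVP//B3LYP-D3(BJ)/def2-SVP in the gas phase for the cyano member, -83.6 kcal/mol, is higher than that for the vinyl member, -90.3 kcal/mol.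

The barriers can also be read at the level of the geometries: computed there, the barrier in electronic energy above the separated molecules at B3LYP-D3(BJ)/def2-SVP in the gas phase for the vinyl member, -2.3 kcal/mol, is lower than that for the cyano member, -0.4 kcal/mol.

Which way does the barrier go with the C6-C9 distance at the transition state?

In this pair the lower barrier in electronic energy above the separated molecules at ωB97M-V/def2-TZVP//B3LYP-D3(BJ)/def2-SVP in the gas phase goes with the longer C6-C9 distance at the transition state.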